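In `C[C:3](C[CH:2]=[C:7](C)C)=[C:8]=N>>[H]/N=[C:8]1\[C:3]2(C)C[CH:2]2[C:7]1(C)C`, C3-C2 and C7-C8 form, while C3-C8 and C7-C2 each drop to a single bond. A class here gathers steps in which the same bonds change; in this step two carbon-carbon bonds form and two carbon-carbon double bonds become single bonds; its fellow members are steps that start from one molecule, from a public data set, recomputed here. Membership goes by the changing bonds and by which of them share an atom, not by what else the molecule bears; the largest member has 9 non-hydrogen atoms. The reactant is an open-chain ketenimine that also carries a trisubstituted alkene. C8 is the central carbon of the cumulated chain, doubly bonded to C3 on one side and to a nitrogen bearing one hydrogen on the other. C3 carries a methyl group and a methylene group, and that methylene carbon links it to C2. C2 bears one hydrogen and is doubly bonded to C7, which carries two methyl groups. C3 and C2 are therefore separated by one carbon, and the path from C7 to C8 runs through C2, the methylene carbon and C3. The product is a bicyclic imine with two fused rings that share the new C3-C2 bond: a three-membered ring of C3, C2 and the methylene carbon, and a four-membered ring of C3, C2, C7 and C8. In it, C3 is a quaternary fusion carbon with its methyl group, C2 is a fusion carbon with its hydrogen, C7 is a quaternary ring carbon with two methyl groups, and C8 is the imine carbon, doubly bonded to nitrogen outside the ring. The geometries come from B3LYP-D3(BJ)/def2-SVP; the barriers, electronic energies in the gas phase, count from the minimum at the reactant end of the path. 38.5 kcal/mol at B3LYP/def2-SVP, 37.0 kcal/mol at B3LYP-D3(BJ)/def2-SVP: this step's barrier moves by -1.5 kcal/mol between the two. The class's own record, 53 steps computed alike: a median move of -0.3 kcal/mol, eight of ten from -1.6 kcal/mol to +0.1 kcal/mol: this step lies inside that span. A small median move, -0.3 kcal/mol: the allowance is what to mind; take the barrier at B3LYP/def2-SVP of a next step computed alike and add the median of its class; the barrier at B3LYP-D3(BJ)/def2-SVP should lie within 1.3 kcal/mol of that: eight of ten or more of the counted steps lay inside. Taken as it is, this step's barrier at B3LYP/def2-SVP misses the one at B3LYP-D3(BJ)/def2-SVP by 1.5 kcal/mol; the class's median added gives a sum of 38.2 kcal/mol, 1.2 kcal/mol away: within the allowance. This step is itself among the 53 steps counted.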